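Look first at what sits on the reacting atoms. In the azide `N#CC[N:2]=[N+:3]=[N-:7]` a cyanomethyl group hangs on N2, and N7 is the free end of the three-nitrogen chain. In the alkene `C/[CH:5]=[CH:8]\C#N` a methyl group sits on C5 and a cyano group on C8, and the two groups are drawn cis. What has to happen? N2-C8 forms and N7-C5 forms, and the product `C[C@H:5]1[N:7]=[N:3][N:2](CC#N)[C@H:8]1C#N` is a five-membered ring in which C8-C5 and N2-N3 each drop to a single bond. At the transition state the reacting atoms form a ring of five atoms.

How high would you place the climb from the drawings alone? The forecaster reasoned that the azide's filled orbital would pair with the alkene's empty orbital. It thought the cyanomethyl group would weaken that pairing somewhat. The methyl group on C5 was expected to get in the way of the new bond there. The forecaster argued that the linear azide would have to bend on the way up, and that this should cost energy. For the energy of reaction, the forecaster reasoned that two pi bonds would be traded for two sigma bonds. It thought the stabilisation of the azide would be given up, and that the new ring should take back some of the gain.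

Now you need a convention before any value means anything: what follows is electronic energy at ωB97M-V/def2-TZVP on geometries from B3LYP-D3(BJ)/def2-SVP in the gas phase wherever nothing else is named, with each barrier counted from the separated molecules. For this saddle point the calculation finds a barrier of 20.4 kcal/mol in electronic energy above the separated molecules at ωB97M-V/def2-TZVP//B3LYP-D3(BJ)/def2-SVP in the gas phase. On the climb, the blind forecast of 23.0 kcal/mol for the barrier in electronic energy above the separated molecules at ωB97M-V/def2-TZVP//B3LYP-D3(BJ)/def2-SVP in the gas phase was 2.6 kcal/mol too high. Across the whole step you get a reaction energy in electronic energy between the separate, relaxed molecules of the two sides at ωB97M-V/def2-TZVP//B3LYP-D3(BJ)/def2-SVP in the gas phase that comes to -27.5 kcal/mol. The blind forecast of -21.0 kcal/mol for the reaction energy in electronic energy between the separate, relaxed molecules of the two sides at ωB97M-V/def2-TZVP//B3LYP-D3(BJ)/def2-SVP in the gas phase was 6.5 kcal/mol too high.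

Is that the only barrier you can quote for this saddle point? Keep the geometries and change the level: with the saddle point and the minima on both sides kept as optimised at B3LYP-D3(BJ)/def2-SVP, the barrier in electronic energy above the separated molecules in the gas phase comes to 14.1 kcal/mol at B3LYP-D3(BJ)/def2-SVP, 19.8 kcal/mol at B3LYP/6-31G(d), 18.5 kcal/mol at B3LYP-D3(BJ)/def2-TZVP, 19.8 kcal/mol at ωB97X-D/6-311+G(d,p) and 20.4 kcal/mol at ωB97M-V/def2-TZVP. Take the shifts against the geometry's own level one at a time. To begin, in electronic energy in the gas phase, the change from B3LYP-D3(BJ)/def2-SVP to B3LYP/6-31G(d)//B3LYP-D3(BJ)/def2-SVP raises the barrier, counted from the separated molecules, by 5.7 kcal/mol. With the other basis set, in electronic energy in the gas phase, the change from B3LYP-D3(BJ)/def2-SVP to B3LYP-D3(BJ)/def2-TZVP//B3LYP-D3(BJ)/def2-SVP raises the barrier, counted from the separated molecules, by 4.4 kcal/mol. With another functional, in electronic energy in the gas phase, the change from B3LYP-D3(BJ)/def2-SVP to ωB97X-D/6-311+G(d,p)//B3LYP-D3(BJ)/def2-SVP raises the barrier, counted from the separated molecules, by 5.7 kcal/mol.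

What does a surrounding medium do? For acetonitrile, going from the gas phase to a conductor-like polarizable continuum model of acetonitrile at B3LYP-D3(BJ)/def2-SVP, in electronic energy, raises the barrier, counted from the separated molecules, by 2.5 kcal/mol. In the second model of the same solvent, going from the gas phase to the SMD (solvation model based on density) continuum model of acetonitrile at B3LYP-D3(BJ)/def2-SVP, in electronic energy, raises the barrier, counted from the separated molecules, by 1.3 kcal/mol. For toluene, going from the gas phase to a conductor-like polarizable continuum model of toluene at B3LYP-D3(BJ)/def2-SVP, in electronic energy, raises the barrier, counted from the separated molecules, by 1.3 kcal/mol. Finally, going from the gas phase to the SMD (solvation model based on density) continuum model of toluene at B3LYP-D3(BJ)/def2-SVP, in electronic energy, moves the barrier, counted from the separated molecules, by 0.3 kcal/mol, which counts as about the same.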